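As drawn, the reaction is `COC[N:5]=[N+:9]=[N-:1].FC(F)(F)C[C:2]#[CH:6]>>COC[n:5]1[n:9][n:1][cH:6][c:2]1CC(F)(F)F`. On the azide, the chain of three nitrogen atoms runs N5, N9, N1. N5 carries a methylene carbon, and that carbon carries a methoxy group, which makes the substituent on N5 a methoxymethyl group. N9 bears the formal positive charge and N1 the formal negative charge, and N1 carries no substituent. The partner is a terminal alkyne, with its triple bond between C2 and C6. C6 carries one hydrogen. C2 carries a methylene carbon, and that carbon carries a trifluoromethyl group. The substituted nitrogen of the azide meets the substituted carbon of the alkyne as the new bond N5-C2 forms. At the opposite ends of the two reacting units, the new bond N1-C6 forms between the unsubstituted nitrogen and the hydrogen-bearing carbon. The product contains a new five-membered ring of three nitrogen atoms and two carbon atoms, drawn with no formal charges. In this ring, N5 and C2 are neighbours that each bear their group, C6 bears its hydrogen, and N1 is now bonded to carbon. 52 reactions that we have computed ourselves make up a card (the numbers of one class's reactions, counted together) of this reaction's class: each is, as drawn, a 1,3-dipolar cycloaddition of an azide to an alkyne; all of them pair an azide with a terminal alkyne; for each the path counted is the one that bonds the substituted carbon of the alkyne to the substituted nitrogen of the azide. Among the card's reactions the group on the azide's nitrogen and the group on the methylene carbon beside a terminal triple bond change; that is all in which they differ as drawn. All energies here are electronic, at ωB97M-V/def2-TZVP//B3LYP-D3(BJ)/def2-SVP in the gas phase, and a barrier is measured from the separated molecules. Eight of ten barriers of the card lie between 16.4 kcal/mol and 19.3 kcal/mol; the median is 18.0 kcal/mol. With each member left out in turn, the median of the others misses its barrier by 1.1 kcal/mol on the mean and comes within two kcal/mol for 88% of them. For this reaction the estimate, the median of the other members, is 18.0 kcal/mol. Computed, this reaction's barrier comes to 18.9 kcal/mol. This reaction's barrier falls inside the span of eight of ten of the card's barriers. The estimate came out 0.9 kcal/mol too low, a miss about as large as the card's mean error of 1.1 kcal/mol. At the saddle point, for N5-C2 the card's middle eight tenths run from 2.20 Å to 2.25 Å, the card's estimate is 2.23 Å, the calculated length 2.20 Å; for N1-C6 the card's middle eight tenths run from 2.10 Å to 2.16 Å, the card's estimate is 2.12 Å, the calculated length 2.17 Å. To within 0.03 Å the calculation has the two forming bonds equally long, whereas the estimate makes N5-C2 the longer.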